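Let us put the step on the board: `CO[C:4]#[CH:7].C[BH:9]C>>CO[C:4](=[CH2:7])[B:9](C)C`. Two bonds have to be made, C4-B9 and C7-H9, and one has to be broken, B9-H9. On the left, C4 carries the methoxy oxygen and is triply bonded to C7, and C7 bears one hydrogen of its own. Boron, B9, carries two methyl groups and H9. On the right, C4 carries both the oxygen and the boron, and C7 has become a methylene end that includes the former H9.

The step drawn here, read from left to right, is a hydroboration of an alkyne by a free monomeric borane, boron and hydrogen adding to one side over four centres.

How high is the barrier of this step? Several numbers carry that name for one and the same saddle point. Which of them do we write down, and from which starting point do we count?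

Let us fix the convention first: the level is ωB97M-V/def2-TZVP//B3LYP-D3(BJ)/def2-SVP in the gas phase and the energies are given in electronic energy, unless something else is named; a barrier is counted from the separated molecules. On that footing, the calculation gives a barrier in electronic energy above the separated molecules at ωB97M-V/def2-TZVP//B3LYP-D3(BJ)/def2-SVP in the gas phase that comes to 3.4 kcal/mol.

Now we walk through the kinds of energy. Zero-point energy comes next, and with it the board carries a barrier in electronic energy with zero-point energy above the separated molecules at ωB97M-V/def2-TZVP//B3LYP-D3(BJ)/def2-SVP in the gas phase that comes to 5.7 kcal/mol. For the enthalpy we write a barrier in enthalpy above the separated molecules at ωB97M-V/def2-TZVP//B3LYP-D3(BJ)/def2-SVP in the gas phase that comes to 4.8 kcal/mol.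

The free energy of activation is the difference in free energy between the saddle point and its starting species, the quantity that enters the rate constant of a step.

Treating all vibrations as harmonic, we arrive at a barrier in free energy (harmonic, 1 atm) above the separated molecules at ωB97M-V/def2-TZVP//B3LYP-D3(BJ)/def2-SVP in the gas phase that comes to 17.9 kcal/mol. With the low modes handled differently, the entry is a barrier in free energy (low modes after Grimme, 1 atm) above the separated molecules at ωB97M-V/def2-TZVP//B3LYP-D3(BJ)/def2-SVP in the gas phase that comes to 17.9 kcal/mol. The standard state is the remaining choice, and the molar one brings a barrier in free energy (harmonic, 1 M) above the separated molecules at ωB97M-V/def2-TZVP//B3LYP-D3(BJ)/def2-SVP in the gas phase that comes to 16.0 kcal/mol. Its partner entry with the low modes after Grimme is a barrier in free energy (low modes after Grimme, 1 M) above the separated molecules at ωB97M-V/def2-TZVP//B3LYP-D3(BJ)/def2-SVP in the gas phase that comes to 16.0 kcal/mol.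

Up to now, every count has started from the separated molecules. Where else can we start? The two molecules also form a complex at the reactant end of the path, and this minimum is a starting point of its own. From there, the calculation has a barrier in electronic energy above the complex of the two partners at ωB97M-V/def2-TZVP//B3LYP-D3(BJ)/def2-SVP in the gas phase that comes to 7.8 kcal/mol. The matching free-energy entry is a barrier in free energy (low modes after Grimme, 1 atm) above the complex of the two partners at ωB97M-V/def2-TZVP//B3LYP-D3(BJ)/def2-SVP in the gas phase that comes to 10.4 kcal/mol.

How far apart do the two zeros lie? Counted from the complex of the two partners the barrier in electronic energy at B3LYP-D3(BJ)/def2-SVP in the gas phase is 5.2 kcal/mol higher than counted from the separated molecules. The depth of the complex is no sharp number here: in a double-zeta basis close partners borrow each other's basis functions, and that lowers both the complex and the transition state by a few kcal/mol against the separated molecules.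

Where does the step lead? The path ends with a -52.6 kcal/mol reaction energy in electronic energy between the minima at the two ends of the path at ωB97M-V/def2-TZVP//B3LYP-D3(BJ)/def2-SVP in the gas phase. The geometry level has a -53.9 kcal/mol reaction energy in electronic energy between the minima at the two ends of the path at B3LYP-D3(BJ)/def2-SVP in the gas phase.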